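`CC(C)C[C:3]1([N:8](C)C)[N:1]=[N:4]1`

Two groups sit on the reacting carbon C3 in `CC(C)C[C:3]1([N:8](C)C)[N:1]=[N:4]1>>CC(C)C[C:3][N:8](C)C.[N:1]#[N:4]`: a dimethylamino group, attached through N8, and an isobutyl group, attached through its methylene carbon. The step drawn here, read from left to right, is a loss of dinitrogen from a diazirine to a carbene. The reactant `CC(C)C[C:3]1([N:8](C)C)[N:1]=[N:4]1` contains a three-membered ring of C3, N1 and N4. C3 is joined to each ring nitrogen by a single bond, while N1 and N4 are joined to each other by a double bond and carry no substituent. N8 bears two methyl groups, and the branching carbon of the isobutyl group is separated from C3 by the methylene carbon. Two bonds break in the step, C3-N1 and C3-N4, and the ring is lost. One product is dinitrogen `[N:1]#[N:4]`, in which N1 and N4 are drawn with a triple bond. The other, `CC(C)C[C:3][N:8](C)C`, has no ring: C3 now bears two substituents, N8 and the methylene carbon, and nothing else. Barriers from the reactant at its lowest located minimum, in electronic energy, in the gas phase, on geometries optimised at B3LYP-D3(BJ)/def2-SVP. This step's barrier is 21.4 kcal/mol at M06-2X/def2-TZVP and 19.6 kcal/mol at ωB97M-V/def2-TZVP: it moves by -1.8 kcal/mol. The class's own record, 106 steps computed alike: a median move of -2.1 kcal/mol, eight of ten from -2.4 kcal/mol to -1.8 kcal/mol: this step lies at the upper edge of that span. The class's median added to the barrier at M06-2X/def2-TZVP estimates the barrier at ωB97M-V/def2-TZVP for a next step computed alike, 0.3 kcal/mol being the allowance: of the steps counted, eight of ten or more bear that out. If nothing is added, this step's barrier at M06-2X/def2-TZVP is 1.8 kcal/mol off the one at ωB97M-V/def2-TZVP; the sum with the median is 19.3 kcal/mol, 0.3 kcal/mol the distance left: within the allowance. This step belongs to the 106 steps counted.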